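`C[C:2](Cl)=[CH2:4].Fc1cc(F)cc([C:3](=[O:7])[O:6][OH:8])c1`

What does exchanging one methyl group on C2 of the alkene for a chloro group do to the barrier of this oxygen transfer and to its transition state?

The chloro member runs as `C[C:2](Cl)=[CH2:4].Fc1cc(F)cc([C:3](=[O:7])[O:6][OH:8])c1>>C[C@:2]1(Cl)[CH2:4][O:8]1.Fc1cc(F)cc([C:3]([OH:7])=[O:6])c1`. Its alkene is `[CH2:4]=[C:2](C)Cl`, and the peracid is `[O:7]=[C:3]([O:6][OH:8])c1cc(F)cc(F)c1`. The methyl member takes the same peracid with `[CH2:4]=[C:2](C)C` as its alkene and closes to the epoxide `C[C:2]1(C)[CH2:4][O:8]1`, where the chloro member gives `C[C@:2]1(Cl)[CH2:4][O:8]1`. The acid `[O:6]=[C:3]([OH:7])c1cc(F)cc(F)c1` leaves in both. In each member, O8 passes from the peracid to the alkene: C4-O8 and C2-O8 form, O8-O6 breaks, O8-H8 breaks and H8-O7 forms. C4-C2 drops to a single bond, C3-O7 drops to a single bond and O6-C3 rises to a double bond.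

The varied group stands directly on C2, an atom that gains a bond to O8. C4, the methylene end, carries two hydrogens in both members and gains the other bond to O8. How high is the barrier with each group on C2? What differs at the transition state, and at which bonds?

Unless the sentence names something else, read every energy as electronic energy at ωB97M-V/def2-TZVP on geometries from B3LYP-D3(BJ)/def2-SVP in the gas phase and every barrier as measured from the separated molecules. In the calculation, from the methyl member to the chloro member the barrier in electronic energy above the separated molecules at ωB97M-V/def2-TZVP//B3LYP-D3(BJ)/def2-SVP in the gas phase goes up by 5.0 kcal/mol, from 18.8 kcal/mol to 23.8 kcal/mol.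

Now the transition states, bond by bond. The bond orders are of Wiberg's kind, in the IAO basis and the charges are IAO charges, at B3LYP-D3(BJ)/def2-SVP. The group sits on C2. The bond to ask about next is C2-O8. How far has it come in each member, and how do the bonds around O8 and H8 compare? The two members are about the same in the share of its change in bond order that C2-O8 has made, the share of its change in bond order that H8-O7 has made, the share of its change in bond order that O8-H8 has made, the share of its change in bond order that O8-O6 has made, the charge on O8, the charge on H8, the charge on O6 and the charge on O7, all at the transition state. Turning to the atom that bears the group, the charge on C2 at the transition state of the chloro member, 0.09 e, is more negative than that at the transition state of the methyl member, 0.15 e.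

C4 is the carbon at the other end of the alkene. How far has C4-O8 come in each member? The share of its change in bond order that C4-O8 has made at the transition state of the methyl member, 33%, is smaller than that at the transition state of the chloro member, 43%. The charge on C4 at the transition state of the chloro member, -0.19 e, is more positive than that at the transition state of the methyl member, -0.22 e.

Which bonds stand further along inside each member? Take the chloro member. At the transition state of the chloro member, C2-O8 is less advanced than C4-O8, and at the transition state of the chloro member, C2-O8 is less advanced than O8-O6. The two bonds to H8 come next: at the transition state of the chloro member, H8-O7 and O8-H8 are about equally far along. Now the methyl member. At the transition state of the methyl member, O8-H8 is less advanced than C4-O8, and at the transition state of the methyl member, O8-H8 is less advanced than C2-O8. O8-O6 is further along than O8-H8 at the transition state of the methyl member.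

Where on the path do these structures lie? The transition state is early in both members. And where does the step end? The reaction energy in electronic energy between the separate, relaxed molecules of the two sides at ωB97M-V/def2-TZVP//B3LYP-D3(BJ)/def2-SVP in the gas phase for the methyl member, -52.4 kcal/mol, and that for the chloro member, -51.4 kcal/mol, are about the same. With the method used for the geometries, the barrier in electronic energy above the separated molecules at B3LYP-D3(BJ)/def2-SVP in the gas phase for the chloro member, 12.1 kcal/mol, is higher than that for the methyl member, 8.6 kcal/mol.

Does the barrier in this pair go along with the share of its change in bond order that C4-O8 has made?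

In this pair the lower barrier in electronic energy above the separated molecules at ωB97M-V/def2-TZVP//B3LYP-D3(BJ)/def2-SVP in the gas phase goes with the smaller share of its change in bond order that C4-O8 has made at the transition state.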